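`C[C:1](C)=[CH2:4].[H]/N=[CH:8]/C(C)=C\O`

Two methyl groups sit on C1 of isobutene, `C[C:1](C)=[CH2:4]`, and the other end of its carbon-carbon double bond is C4, a methylene carbon with two hydrogens and no further substituent. The second molecule, `[H]/N=[CH:8]/C(C)=C\O`, is an imine with a hydrogen on its nitrogen; its imine carbon C8 bears H8 and an alkenyl substituent. That substituent has a methyl group on its attached carbon and a hydroxyl group at its other end, an enol unit joined by a single bond to the imine double bond. The whole reaction, as drawn, is `C[C:1](C)=[CH2:4].[H]/N=[CH:8]/C(C)=C\O>>[H]/N=[C:8](\C(C)=C/O)[C:1](C)(C)[CH3:4]`. In this step a carbon-carbon bond forms, a carbon-hydrogen bond forms, a carbon-hydrogen bond breaks and a carbon-carbon double bond becomes a single bond; the steps of its class, steps that start from two molecules, taken from a public data set and computed anew, all share this pattern of bonds between the same elements. For the class it counts which bonds change and which of them share an atom, nothing else in the molecules; no member has more than 10 non-hydrogen atoms. The step takes H8 from C8 and delivers it to C4: C8-H8 breaks and C4-H8 forms. C1-C8 forms in the same step, joining the substituted alkene carbon of one molecule to the imine carbon of the other, and two molecules become one. C1-C4 drops to a single bond. At the saddle point the reacting atoms form a ring of four atoms, in the order C1, C4, H8, C8. In the product, `[H]/N=[C:8](\C(C)=C/O)[C:1](C)(C)[CH3:4]`, C1 is a quaternary carbon bonded to C8, to C4 and to the two methyl groups, C4 is now a third methyl group on C1, and C8 bears the resulting tert-butyl group where H8 stood. Both barriers are electronic energies in the gas phase, counted from the separated molecules, on geometries from B3LYP-D3(BJ)/def2-SVP. This step's barrier reads 71.9 kcal/mol at M06-2X/def2-TZVP and 72.6 kcal/mol at ωB97M-V/def2-TZVP, a move by +0.7 kcal/mol. For that change the class's median is -0.3 kcal/mol over 86 steps computed alike; eight of ten lie between -1.8 kcal/mol and +0.8 kcal/mol; this step lies inside that span. In the median the class hardly moves, by -0.3 kcal/mol: what matters is the allowance; for a next step of this class computed alike, add the class's median to its barrier at M06-2X/def2-TZVP and allow 1.5 kcal/mol either way for the barrier at ωB97M-V/def2-TZVP: of the steps counted, eight of ten or more bear that out. Taken as it is, this step's barrier at M06-2X/def2-TZVP misses the one at ωB97M-V/def2-TZVP by 0.7 kcal/mol; adding the median gives 71.6 kcal/mol and leaves 1.0 kcal/mol: within the allowance; for this one step adding the median widens the miss. The 86 steps counted include this step.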